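`CO[C:10]1=[C:7](C)[C@H:1]2[C:6](C(F)(F)F)=[CH:3][C@@H:8]1[C:2](=O)[O:4]2>>O=[C:2]=[O:4].CO[c:10]1[cH:8][cH:3][c:6](C(F)(F)F)[cH:1][c:7]1C`

`C[C:7]1=[C:10](C(F)(F)F)[C@H:8]2[C:2](=O)[O:4][C@@H:1]1[C:6](C(F)(F)F)=[CH:3]2>>O=[C:2]=[O:4].C[c:7]1[cH:1][c:6](C(F)(F)F)[cH:3][cH:8][c:10]1C(F)(F)F`

The two reactions shown share their class: either one, taken from left to right as drawn, is a retro-Diels-Alder loss of carbon dioxide from the bicyclic adduct of a 2-pyrone and an alkyne.

The methoxy member and the trifluoromethyl member share one skeleton on the left-hand side: a six-membered carbon ring running through C1, C7, C10, C8, C3 and C6, bridged between C1 and C8 by the lactone unit O4-C2, with a methyl group on C7 and a trifluoromethyl group on C6. This ring carries two double bonds, C3-C6 and C10-C7. On the right-hand side of each reaction stand two molecules: carbon dioxide, which holds C2, O4 and the carbonyl oxygen of the lactone, and a substituted benzene, whose ring is built from the six carbons of the left-hand ring. The bonds that are gone are the same in both reactions: C8-C2 breaks and C1-O4 breaks, and the bridge is lost. The right-hand side has two things that the left-hand side has not: a benzene ring in place of the two separate double bonds, and a double bond between O4 and C2, where the lactone has a single bond.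

The one group that changes is the group on C10: a methoxy group in the methoxy member, a second trifluoromethyl group in the trifluoromethyl member. On the left-hand side it stands on an end of the double bond C10-C7, on the carbon next to C8, and C8 is an end of the breaking bond C8-C2; C1, an end of the breaking bond C1-O4, lies two bonds away from C10, through C7. On the right-hand side the group stands on the benzene ring, with C7 and C8 as its neighbours and C6 opposite.

A difference of 1.0 kcal/mol or less is too close to call; above that, the lower reaction energy is the more negative or less positive one; right-hand side less left-hand side, taken between the separate, relaxed molecules of the two sides: that is either member's reaction energy; only the medium changes; the reaction energies stay electronic and at B3LYP-D3(BJ)/def2-SVP; structures are not part of the comparison: reactants and products are the gas-phase ones in both media.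

In the gas phase the reaction energy of the methoxy member is -50.0 kcal/mol and that of the trifluoromethyl member -46.0 kcal/mol; the difference comes to 4.0 kcal/mol, and the lower value belongs to the methoxy member.

In a conductor-like polarizable continuum model of acetonitrile, -47.1 kcal/mol is computed as the reaction energy of the methoxy member, -42.7 kcal/mol as that of the trifluoromethyl member: the methoxy member is lower in reaction energy by 4.4 kcal/mol.

Subtracting the methoxy member's reaction energy from the trifluoromethyl member's gives the energy of a formal exchange: the trifluoromethyl member's reaction forwards, the methoxy member's backwards.

Between the gas phase and the conductor-like model of acetonitrile the shifts in reaction energy are +2.9 kcal/mol for the methoxy member, +3.3 kcal/mol for the trifluoromethyl member; the difference between the two changes by 0.4 kcal/mol, from +4.0 kcal/mol to +4.4 kcal/mol.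

In this class, where 326 pairs of 245 reactions are counted, signs aside, the median is 3.1 kcal/mol for a reaction energy's shift and 0.3 kcal/mol for a difference's change, and 0.5 kcal/mol bounds the change in eight pairs out of ten; a lower member is named in the gas phase in 247 pairs; in the conductor-like model of acetonitrile that member stays lower in 234, gives way in none, and the call is too close in 13; that count includes this pair.

If a further pair from the class is to be judged, the difference in the gas phase is kept as the estimate in the conductor-like model of acetonitrile, with 0.5 kcal/mol either way covering eight cases out of ten; of the 247 ranked pairs the ranking survives in 234; one reaction energy alone shifts by 3.1 kcal/mol in the median, at least double the 0.3 kcal/mol of a difference; agreement between the two settings is counted; the accuracy of the continuum model is a separate matter.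

Carried over unchanged, this pair's difference would be off by 0.4 kcal/mol, within the 0.5 kcal/mol allowed; in the gas phase as in the conductor-like model of acetonitrile, the lower reaction energy belongs to the methoxy member.

How often such an estimate holds was counted on some computed cases of the class; for further cases it may hold less often.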